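Start with what the drawings settle. The nitrile oxide `C[C:9]#[N+:7][O-:6]` meets a quinone that bears one halogen on a ring double bond: the fluoro member `O=C1C=CC(=O)[C:3](F)=[CH:1]1` or the chloro member `O=C1C=CC(=O)[C:3](Cl)=[CH:1]1`. The new bonds are C9-C3 and O6-C1. The halogen stands directly on C3, one of the two quinone atoms that take a new bond, while C1 carries hydrogen. Nothing else differs between the two reactions.

What could be said before any calculation? The forecaster reasoned that the dipole would push electrons into the empty orbital of the quinone. It thought fluorine would donate its lone pair into the double bond and make a poorer acceptor. The forecaster expected chlorine to donate less and to accommodate the partial charge at C3 better. The forecaster concluded that the chloro member would have the lower barrier, and it guessed a figure for the gap.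

Unless something else is named, an energy here is an electronic energy at ωB97M-V/def2-TZVP on geometries from B3LYP-D3(BJ)/def2-SVP in the gas phase, and a barrier is counted from the separated molecules. As to the order of the two barriers, the blind forecast that the chloro member would have the lower barrier holds: the barrier in electronic energy above the separated molecules at ωB97M-V/def2-TZVP//B3LYP-D3(BJ)/def2-SVP in the gas phase for the fluoro member, 12.1 kcal/mol, is higher than that for the chloro member, 10.4 kcal/mol. The blind forecast of 1.5 kcal/mol for the gap by which the chloro member would lie below the other, both barriers taken in electronic energy above the separated molecules at ωB97M-V/def2-TZVP//B3LYP-D3(BJ)/def2-SVP in the gas phase, came out 0.2 kcal/mol too small, which counts as a hit.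

What does the exchange of halogen on C3 do to the barrier, taken from one member to the other? The barrier in electronic energy above the separated molecules at ωB97M-V/def2-TZVP//B3LYP-D3(BJ)/def2-SVP in the gas phase of the fluoro member lies 1.7 kcal/mol above that of the chloro member.

A barrier alone leaves the saddle point unseen. The halogen stands on C3. The bond to ask about next is C9-C3. How long is it in each member? C9-C3 at the transition state of the fluoro member, 2.09 Å, is shorter than that bond at the transition state of the chloro member, 2.13 Å. And the other new bond, on the carbon that carries hydrogen? O6-C1 at the transition state of the fluoro member, 2.20 Å, is longer than that bond at the transition state of the chloro member, 2.16 Å.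

How far have the two forming bonds come? The bond orders are of Wiberg's kind, in the IAO basis, at B3LYP-D3(BJ)/def2-SVP. The mean share of their change in bond order that the two forming bonds have made at the transition state of the chloro member, 33%, and that at the transition state of the fluoro member, 34%, are about the same, and the transition state is early in both members. How evenly do they change? The synchronicity at the transition state of the chloro member, 0.94, is larger than that at the transition state of the fluoro member, 0.88.

Where does the step end? The reaction energy in electronic energy between the separate, relaxed molecules of the two sides at ωB97M-V/def2-TZVP//B3LYP-D3(BJ)/def2-SVP in the gas phase for the chloro member, -38.5 kcal/mol, and that for the fluoro member, -38.3 kcal/mol, are about the same.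

One question is left: how do the two barriers look at the level that supplied the geometries? The barrier in electronic energy above the separated molecules at B3LYP-D3(BJ)/def2-SVP in the gas phase for the fluoro member, 7.5 kcal/mol, is higher than that for the chloro member, 5.8 kcal/mol.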